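`Fc1ccc([N:7]=[N+:3]=[N-:5])cc1.C[C:2]#[C:6]C=O`

Two bonds have to be made in this step, N7-C6 and N5-C2, and no bond has to be broken outright; what is given up is bond order, at N7-N3, at N3-N5 and at C6-C2, and all of these remain as bonds of the new ring. The whole reaction, with its reacting atoms labelled, is `Fc1ccc([N:7]=[N+:3]=[N-:5])cc1.C[C:2]#[C:6]C=O>>C[c:2]1[n:5][n:3][n:7](-c2ccc(F)cc2)[c:6]1C=O`.

One partner is the azide `Fc1ccc([N:7]=[N+:3]=[N-:5])cc1`. Its three nitrogens form an open chain. N7 is bonded to a benzene ring, N3 is the central nitrogen with the formal positive charge, and N5 is the terminal nitrogen with the formal negative charge. The benzene ring has one further substituent, a fluorine atom para to N7.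

The other partner is `C[C:2]#[C:6]C=O`, an alkyne of four carbons. C2 and C6 are the two ends of its triple bond, and each end has a substituent: C2 bears a methyl group and C6 bears a formyl group. The two ends of the alkyne are therefore different as drawn, just as the two ends of the azide chain are.

The product is the triazole `C[c:2]1[n:5][n:3][n:7](-c2ccc(F)cc2)[c:6]1C=O`. Its five-membered ring runs C2, N5, N3, N7, C6 and back to C2, with the three nitrogens in a row. Each group stays on the atom that carried it in the starting molecules: the para-fluorophenyl group on N7, the formyl group on C6 and the methyl group on C2. The formyl group and the aryl group thus stand on neighbouring ring atoms, whereas the methyl-bearing C2 has the unsubstituted N5 as its nitrogen neighbour. N3 and N5 carry no substituent, and the product is drawn without formal charges. The carbon-oxygen double bond of the formyl group and the fluorine atom are absent from the bonds that change.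

56 reactions that we have computed ourselves make up a card of this reaction's class: each, as drawn, a 1,3-dipolar cycloaddition of an azide to an alkyne, each with a path that joins its two ends; all of them pair an azide with an internal alkyne or ethyne. A barrier counts from the separated molecules; all energies are electronic, at ωB97M-V/def2-TZVP//B3LYP-D3(BJ)/def2-SVP in the gas phase. The card's barriers have a median of 20.0 kcal/mol; eight of ten lie between 15.1 kcal/mol and 21.6 kcal/mol. As an estimate for a member left out, the median of the others has a mean absolute error of 2.0 kcal/mol; for 75% of the members it lies within two kcal/mol. For this reaction the estimate, the median of the other members, is 20.0 kcal/mol. Its calculated barrier is 18.6 kcal/mol. Among the card's barriers this one lies inside the span that holds eight of ten. The estimate missed by 1.4 kcal/mol, too high; that is smaller than the card's mean error of 2.0 kcal/mol. At the saddle point, for N7-C6 the card's middle eight tenths run from 2.15 Å to 2.30 Å, the card's estimate is 2.23 Å, the calculated length 2.24 Å; for N5-C2 the card's middle eight tenths run from 2.12 Å to 2.25 Å, the card's estimate is 2.16 Å, the calculated length 2.11 Å. By how far its bonds have changed, this is an early transition state.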